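`O=C[C@H:2]1[CH2:4][C:9](=O)[O:6]1`

The bonds to watch are C4-C9 and C2-O6, which have to break, and C4-C2 and O6-C9, which each rise to a double bond, in `O=C[C@H:2]1[CH2:4][C:9](=O)[O:6]1>>O=C[CH:2]=[CH2:4].O=[C:9]=[O:6]`. The step drawn here, read from left to right, is a loss of carbon dioxide from a beta-lactone ([2+2] cycloreversion to an alkene).

The reactant `O=C[C@H:2]1[CH2:4][C:9](=O)[O:6]1` is one small molecule built on a four-membered ring of C2, C4, C9 and O6. C9 is the carbonyl carbon of the lactone: it carries a doubly bonded oxygen outside the ring and is joined to the methylene carbon C4 and to the ring oxygen O6. O6 links C9 to C2, the one stereocentre of the molecule. C2 bears one hydrogen and an aldehyde group, whose carbon lies outside the ring. C4 bears two hydrogens and has nothing beyond its two ring bonds. The two bonds that break are opposite edges of the ring: C4-C9 is a carbon-carbon bond and C2-O6 a carbon-oxygen bond. The aldehyde group stands on neither list of changing bonds, and its carbon-oxygen double bond is drawn alike on both sides. Every hydrogen stays on the carbon that bears it. In the transition state of this step, the aldehyde's carbonyl group lies s-cis to the forming C4-C2 double bond.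

The ring is gone and two molecules stand in its place. One is `[CH2:4]=[CH:2]C=O`, with the double bond C4-C2, a methylene end at C4 and the aldehyde group still on C2, which is no longer a stereocentre. The other is `O=[C:9]=[O:6]`, where C9 now bears two double bonds to oxygen, one of them to O6.

Gas phase, electronic energies, barriers from the reactant at its lowest located minimum; the geometries come from B3LYP-D3(BJ)/def2-SVP. This step's barrier reads 38.9 kcal/mol at B3LYP-D3(BJ)/def2-SVP and 45.0 kcal/mol at ωB97M-V/def2-TZVP, a move by +6.1 kcal/mol. That move has a median of +6.4 kcal/mol in its class (166 steps computed alike) and runs from +4.3 kcal/mol to +8.0 kcal/mol in eight of ten: this step lies inside that span. Add the class's median to a barrier at B3LYP-D3(BJ)/def2-SVP: in eight of ten or more of these steps the sum lay within 2.1 kcal/mol of the barrier at ωB97M-V/def2-TZVP; on a next step of the class allow for as much. On this step itself 38.9 kcal/mol with the median added gives 45.3 kcal/mol, 0.3 kcal/mol from the 45.0 kcal/mol at ωB97M-V/def2-TZVP: within that allowance.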